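`C1CC[CH:5]=[N+:4]([O-:7])C1.COCC[C:8]#[CH:1]`

Class, start with the ring of five reacting atoms, C5, N4, O7, C1 and C8, in the reaction as drawn: `C1CC[CH:5]=[N+:4]([O-:7])C1.COCC[C:8]#[CH:1]>>COCC[C:8]1=[CH:1][O:7][N:4]2CCCC[C@H:5]21`. As drawn, from left to right, this step is a 1,3-dipolar cycloaddition of a nitrone to an alkyne.

Take the nitrone `[O-:7][N+:4]1=[CH:5]CCCC1`. It is a ring of six atoms, five carbons and one nitrogen. You can read the charges straight off the drawing: N4 carries a formal plus charge, O7 carries a formal minus charge, and O7 hangs on N4 outside the ring. C5 is the ring carbon double-bonded to N4, and it bears one hydrogen. Now take the alkyne `[CH:1]#[C:8]CCOC`. Its triple bond joins C8 and C1. C1 is the terminal carbon with its one hydrogen, and C8 carries a chain of two methylene groups that ends in a methoxy group.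

What must happen, going by the drawing? Two bonds form: C5-C8 and O7-C1. Walk around the ring and you see how it closes: C5 to N4, N4 to O7, O7 to C1, C1 to C8, C8 back to C5. C5-N4 drops to a single bond. C8-C1 goes from triple to double and stays in the new ring. The formal charges on N4 and O7 are gone in the drawn product, and the new ring shares the C5-N4 bond with the ring the nitrone brought along.

What stays open is how the path runs, and for that you need two conventions. Unless something else is named, barriers are counted from the complex of the two partners and given in electronic energy, in the gas phase, at B3LYP-D3(BJ)/def2-SVP, and bond orders are Wiberg bond orders in the IAO basis.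

Where does the transition state lie? 44% of the stretch of the path in which the bonds change lies before the transition state. Now put your eye on C5-C8 and O7-C1. 44% into the stretch of the path in which the bonds change, the electronic energy at B3LYP-D3(BJ)/def2-SVP in the gas phase stands at 17.3 kcal/mol above the complex of the two partners; C5-C8 is 2.25 Å long (bond order 0.31), O7-C1 is 2.07 Å long (0.34).

How high is the barrier? The calculation gives a 17.3 kcal/mol barrier above the complex of the two partners, in electronic energy at B3LYP-D3(BJ)/def2-SVP in the gas phase. Right beside it stands a 19.8 kcal/mol barrier above the complex of the two partners, in electronic energy at ωB97M-V/def2-TZVP//B3LYP-D3(BJ)/def2-SVP in the gas phase.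

How far have the forming bonds come at the transition state? At the transition state the two forming bonds stand, on average, at 32% of their change in bond order; under 40% counts as early and over 60% as late, so it is early; the per cent of the stretch measures something else, the place on the way. Which of C5-C8 and O7-C1 has come further there? At the transition state, C5-C8 and O7-C1 are about equally far along. Do the two change together along the path, or one after the other? Along the path C5-C8 and O7-C1 change together. Bond by bond, C5-C8 has made half of its change by 56% of the stretch of the path in which the bonds change, and O7-C1 has made half of its change by 58% of that stretch. The path has a single stage.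

Now look again at C5-C8 and O7-C1. 98% into the stretch of the path in which the bonds change, the electronic energy at B3LYP-D3(BJ)/def2-SVP in the gas phase stands at 24.5 kcal/mol below the complex of the two partners; C5-C8 is 1.64 Å long (bond order 0.92), O7-C1 is 1.46 Å long (0.98). From the point at 98% of that stretch the energy has 11.2 kcal/mol yet to fall to the minimum at the product end of the path. For the whole step you have a reaction energy that comes to -35.7 kcal/mol between the minima at the two ends of the path, in electronic energy at B3LYP-D3(BJ)/def2-SVP in the gas phase.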